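`CC(=O)OC[CH2:3][C:6](=[O:8])[N-:1][N+:9](C)(C)C`

The bonds to be made and broken are C3-N1, C3-C6 and N1-N9, in the reaction `CC(=O)OC[CH2:3][C:6](=[O:8])[N-:1][N+:9](C)(C)C>>CC(=O)OC[CH2:3][N:1]=[C:6]=[O:8].C[N:9](C)C`. The step drawn here, read from left to right, is a Curtius-type rearrangement of an N-acyl aminimide, the carbon group passing from the acyl carbon to nitrogen as the tertiary amine leaves. The reactant is neutral overall and carries two formal charges on neighbouring atoms: N1 is the negative one, N9 the positive one. N9 bears three methyl groups, and N1 is bonded to N9 and to the acyl carbon C6. C6 holds a double bond to O8 and a single bond to the methylene carbon C3. C3 is joined to a second methylene carbon, whose oxygen belongs to an acetate ester group. One new bond forms, C3-N1, linking the methylene carbon to the negatively charged nitrogen. Two bonds break: C3-C6 is lost from the acyl carbon, and N1-N9 is lost between the two nitrogens. C6-N1 rises to a double bond. Two products stand on the right. One is an isocyanate, in which C6 has N1 and O8 as its two neighbours and N1 is attached to the ester-bearing chain through C3. The other is trimethylamine, the neutral tertiary amine built on N9. Every barrier here is an electronic energy at B3LYP-D3(BJ)/def2-SVP; no structure was relaxed in a solvent model: each such model acts on the gas-phase geometries as they are; barriers are heights above the reactant at its lowest located minimum. For this step the calculation gives a barrier of 40.4 kcal/mol in a conductor-like polarizable continuum model of acetonitrile and of 40.0 kcal/mol in the SMD (solvation model based on density) continuum model of acetonitrile: a change of -0.4 kcal/mol. Taking the 33 counted steps of the class together, the shifts centre on a median of -0.3 kcal/mol, with eight of ten inside -0.4 kcal/mol to -0.1 kcal/mol; this step is one of the counted; it lies at the lower edge of that span. Turning to a further step of this class, its barrier in the conductor-like model of acetonitrile less 0.3 kcal/mol stands for the one in the SMD model of acetonitrile, the margin being 0.2 kcal/mol, the farthest that the span runs from its median; the margin speaks of the shift alone and leaves open whether either model is right; the margin of this class is larger than half of its median shift (0.2 kcal/mol against 0.3 kcal/mol): in eight of ten counted steps the barrier shifts the same way, by -0.4 kcal/mol at one end and -0.1 kcal/mol at the other, so the class gives the direction and not the size. For the step at hand, 40.4 kcal/mol less 0.3 kcal/mol gives 40.1 kcal/mol, while the SMD model of acetonitrile gives 40.0 kcal/mol; the gap, 0.1 kcal/mol, lies inside the margin; without the 0.3 kcal/mol of the rule the gap is 0.4 kcal/mol.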